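Student: Which bonds have to be made and which have to go in `C[N+:1](=[CH2:5])[N-:3]C(=O)C(F)(F)F.CS(=O)(=O)/[CH:2]=[CH:9]/C>>CS(=O)(=O)[C@H:2]1[CH2:5][N:1](C)[N:3](C(=O)C(F)(F)F)[C@@H:9]1C`? As drawn, from left to right, this step is a 1,3-dipolar cycloaddition of an azomethine imine to an alkene.

Tutor: Two bonds have to be made, C5-C2 and N3-C9. Nothing breaks outright: C5-N1 drops to a single bond, and C2-C9 drops to a single bond.

Now take the molecules one at a time. The azomethine imine reacts through a chain of three atoms, C5, N1 and N3. C5 is a methylene end, doubly bonded to N1. N1 bears a methyl group and the formal positive charge, and it is singly bonded to N3. N3 bears the formal negative charge and a trifluoroacetyl group, attached through its carbonyl carbon.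

The alkene has two reacting atoms, C2 and C9, each with one hydrogen. C2 bears the methylsulfonyl group, attached through sulfur, and C9 bears a methyl group. The drawing places these two groups trans across C2-C9.

On the right stands one molecule, a saturated five-membered ring of three carbons and two adjacent nitrogens. Going round it, C5 is joined to N1 and C2, C2 to C9, C9 to N3, and N3 to N1. Both nitrogens are neutral as drawn. N3 now has three single bonds: to N1, to C9 and to the carbonyl carbon. In the drawing, C2 and C9 are the two stereocentres of the product.

All energies are electronic energies in the gas phase; both levels are run on one set of geometries, from B3LYP-D3(BJ)/def2-SVP; each reaction energy is taken between the separate, relaxed molecules of the two sides. At M06-2X/def2-TZVP this step's reaction energy is -41.2 kcal/mol; at ωB97M-V/def2-TZVP it is -44.1 kcal/mol: the reaction energy shifts by -2.9 kcal/mol. Over 238 counted steps of this class, shifts run from -3.4 kcal/mol to -2.3 kcal/mol in eight cases of ten, with a median of -2.9 kcal/mol; this step is among those counted and lies inside that span. Given a further step of the class, its reaction energy at M06-2X/def2-TZVP less 2.9 kcal/mol stands for the one at ωB97M-V/def2-TZVP, give or take 0.6 kcal/mol, that span's farthest reach from its median; it is the shift's spread that the margin measures: how near either level comes to the true value is another matter. Worked on this step, -41.2 kcal/mol less 2.9 kcal/mol makes -44.1 kcal/mol: the value at ωB97M-V/def2-TZVP, to the tenth.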